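On seeing `[CH2:8]=[CH:6][CH2:2][O:7][c:4]1cc[c:3](S(C)(=O)=O)[cH:1][cH:10]1` beside `[CH2:2]=[CH:6][CH2:8][C@H:10]1[CH:1]=[C:3](S(C)(=O)=O)C=C[C:4]1=[O:7]`, the forecaster thought of the allyl group moving from the ether oxygen to the neighbouring ring carbon by way of a cyclic array of six atoms. The drawn structures say what has to happen. O7 carries the allyl chain through C2, and C8 is the free end of that chain. O7-C2 breaks and C10-C8 forms, so the allyl group arrives turned end for end, with C8 on the ring and C2 as the new terminal methylene. C10 becomes a tetrahedral carbon and O7 ends as the oxygen of a carbonyl group at C4. The methylsulfonyl group stands on C3, across the ring from C4. The labelled reaction is `CS(=O)(=O)[c:3]1cc[c:4]([O:7][CH2:2][CH:6]=[CH2:8])[cH:10][cH:1]1>>CS(=O)(=O)[C:3]1=[CH:1][C@H:10]([CH2:8][CH:6]=[CH2:2])[C:4](=[O:7])C=C1`.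

The forecaster reasoned that the boat arrangement of the six atoms would add a penalty to the barrier of an unsubstituted allyl aryl ether. It thought that the sulfonyl group would make C10 a poorer partner for the allyl terminus and would make the cleavage at oxygen harder. It reasoned also that the same group would steady negative character building up on the oxygen, so that the net effect on the barrier should be close to nil. The step was expected to cost energy on the way to the dienone, and the forecaster inferred that this would push the saddle point toward the product side. Against that, the forecaster pictured an allyl fragment only weakly bound at both ends, with both partial bonds stretched. From these opposing pulls it concluded that the saddle point should be central in terms of bond order. For the two distances it expected the forming carbon-carbon contact to be the longer one and the breaking carbon-oxygen contact the shorter one.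

The geometry comes first. Six of the eight labelled atoms make up the ring at the saddle point, in the boat form, and C1-C3 lies outside that ring. The bond that closes ends as C10-C8 measuring 1.57 Å at the product end of the path, and the optimised saddle point has C10-C8 measuring 2.27 Å at the transition state. On this distance, the forecast of 2.25 Å for C10-C8 was 0.02 Å too short, which counts as a hit. The ether bond starts as O7-C2 measuring 1.42 Å at the reactant end of the path, and in the same structure the calculation finds O7-C2 measuring 2.24 Å at the transition state. The forecast of 2.05 Å for O7-C2 was 0.19 Å too short.

How far has each bond come in electronic terms? A convention is needed here: the charges are IAO charges and the bond orders are of Wiberg's kind, in the IAO basis, at B3LYP-D3(BJ)/def2-SVP. The analysis shows C10-C8 with a bond order of 0.34 at the transition state and O7-C2 with a bond order of 0.23. Put as progress, C10-C8 stands at 36% of its change in bond order, while O7-C2 stands at 76% of its change in bond order. Around the ring, the neighbouring bonds appear as C4-O7 with a bond order of 1.49, C2-C6 with a bond order of 1.55 and C6-C8 with a bond order of 1.42. For the pair that is made and unmade, the two forming and breaking bonds have made 56% of their change in bond order on average. As to where the saddle point lies between the two ends, the blind forecast that the transition state would be central holds: this is a central transition state.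

The energies remain, and they too need a convention: barriers are counted from the reactant at its lowest located minimum; unless something else is named they are given in electronic energy, in the gas phase, at ωB97M-V/def2-TZVP//B3LYP-D3(BJ)/def2-SVP. The dienone side lies at a reaction energy of 10.7 kcal/mol in electronic energy between the separate, relaxed molecules of the two sides at ωB97M-V/def2-TZVP//B3LYP-D3(BJ)/def2-SVP in the gas phase. The choice of functional on fixed structures can be followed directly: keeping the structures of the saddle point and of the minima on both sides as B3LYP-D3(BJ)/def2-SVP gave them, the barrier in electronic energy above the reactant at its lowest located minimum in the gas phase is 38.1 kcal/mol at B3LYP-D3(BJ)/def2-SVP, 39.6 kcal/mol at B3LYP/6-31G(d), 47.2 kcal/mol at M06-2X/6-31G(d), 46.7 kcal/mol at M06-2X/def2-TZVP and 45.0 kcal/mol at ωB97M-V/def2-TZVP. Regarding that final value, the blind forecast of 38.0 kcal/mol for the barrier in electronic energy above the reactant at its lowest located minimum at ωB97M-V/def2-TZVP//B3LYP-D3(BJ)/def2-SVP in the gas phase was 7.0 kcal/mol too low.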